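Start at the reactant end of the path, before any bond has started to change. The reaction as drawn is `Clc1cccc([C@@H:5]([CH:3]=[CH2:1])[O:2][C:4](C(Cl)(Cl)Cl)=[NH:8])c1>>Clc1cccc(/[CH:5]=[CH:3]/[CH2:1][NH:8][C:4](C(Cl)(Cl)Cl)=[O:2])c1`. The step drawn here, read from left to right, is a [3,3]-sigmatropic rearrangement of an allylic imidate to an amide (the Overman type).

Notes for later, walking through the reactant atom by atom. C5 is the stereocentre. It carries one hydrogen, a phenyl ring with a chlorine meta to C5, the oxygen O2 and a vinyl group. That vinyl group is C3, which carries one hydrogen, double-bonded to the terminal methylene C1. O2 links C5 to C4, the imidate carbon. C4 carries the trichloromethyl group and a double bond to N8, and N8 carries one hydrogen. Read as a chain, the reacting atoms run C1, C3, C5, O2, C4, N8: six atoms in a row, and the two ends of that row, C1 and N8, are unbonded in the reactant.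

Now the product end. C1 is still a methylene, but it is bonded to N8 and to C3. N8 stands between C1 and C4 and still has its hydrogen. C4 is a carbonyl carbon, double-bonded to O2, with the trichloromethyl group still on it, so this end of the molecule is an amide. C5 and C3 are doubly bonded, drawn trans, with the chlorophenyl ring on C5 and the methylene C1 on C3 on opposite sides of that double bond. C5 is no longer a stereocentre.

So the bookkeeping is this. N8-C1 forms, joining the nitrogen end of the row to the unsubstituted methylene end. O2-C5 breaks, at the carbon that bears the aryl ring. Those are the one bond made and the one bond lost. The other four bonds in the row change order: C4-O2 rises to a double bond and N8-C4 drops to a single bond on the heteroatom side, while C5-C3 rises to a double bond and C3-C1 drops to a single bond on the carbon side. No hydrogen moves between atoms, and both the ring chlorine and the trichloromethyl group stay where they are drawn. At the saddle point the reacting atoms form a ring of six atoms, a chair.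

Counted from the minimum at the reactant end of the path, the energies are electronic, at B3LYP-D3(BJ)/def2-SVP in the gas phase; how far a bond has come is measured by the share made of its change in Wiberg bond order from end to end of the path. The step has a barrier of 25.8 kcal/mol and a reaction energy of -24.0 kcal/mol. At the saddle point N8-C1 measures 2.38 Å (bond order 0.21) and O2-C5 measures 2.01 Å (bond order 0.34). The 97 steps of its class, computed alike, have a median of 45% for how far the two forming and breaking bonds have come at the saddle point, and eight of ten lie between 43% and 48%; here it is 41% on the mean: this step lies under the lower end of that span. These steps split at their median reaction energy, -19.2 kcal/mol: the more downhill half has its saddle points at a median of 45%, the other half at 45%: within a point of each other: in this class the two halves do not part; this step is of the more downhill half. Three classes computed alike, in the order of their median reaction energies, each with that median and with the median of how far the bonds have come at its saddle points: 39 steps of the kind a 1,3-dipolar cycloaddition of a nitrile imine to an imine: -52.4 kcal/mol, 21%; this step's own class, 97 steps: -19.2 kcal/mol, 45%; 201 steps of the kind a loss of carbon dioxide from a 1,3,4-oxathiazol-2-one to a nitrile sulfide: +8.4 kcal/mol, 62%. In 0 of every 100 steps of this step's class the bond that stands in N8-C1's place is further along at the saddle point than the one in O2-C5's, in 93 the other way round; in 7 the two are level or no call can be made; in this step O2-C5 is the further along. In this step's class the bonds have come within 3 points of the class's median in eight of ten or more of the steps: so much to allow for on a next step of the class. With the geometries unchanged, a better level, ωB97M-V/def2-TZVP, gives this step a barrier of 32.8 kcal/mol and a reaction energy of -19.4 kcal/mol. At ωB97M-V/def2-TZVP the median reaction energy for this step's class would be about -16 kcal/mol in place of -19.2 kcal/mol. At ωB97M-V/def2-TZVP the median reaction energy for the loss of carbon dioxide from a 1,3,4-oxathiazol-2-one to a nitrile sulfide would be about +17 kcal/mol in place of +8.4 kcal/mol.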